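Here is your step on the board: `Nc1n[nH]c(-c2ccnc(NC[CH:7]=[CH2:3])c2)n1.Fc1ccc([C:1]#[N+:8][O-:5])cc1>>Nc1n[nH]c(-c2ccnc(NC[C@H:7]3[CH2:3][C:1](c4ccc(F)cc4)=[N:8][O:5]3)c2)n1`. The forecaster thought of one concerted addition of the nitrile oxide across the terminal alkene. The forecaster was given the structures, the changing bonds, the method and the questions, but no number. As drawn, the step is a cycloaddition of a nitrile oxide to a terminal alkene. Now read the drawing with me. C3-C1 and C7-O5 form. On the right-hand side you can count a new five-membered ring.

How high should the barrier be? The forecaster reasoned that the alkene was unconjugated and only weakly affected by the allylic amino group. It judged that the para-fluorine would change the dipole very little. The barrier should then be close to that of a simple aryl nitrile oxide adding to a simple alkene. The forecaster argued that the linear dipole must bend at C1 and N8, at a moderate cost. It expected the strongly exothermic ring formation to give an early transition state. Dispersion in the gas phase should offset part of the cost. From these points the forecaster inferred a value for the barrier.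

What about the two new bonds at the transition state? The forecaster expected C3-C1 to be more advanced than C7-O5. It reasoned that the oxygen would approach the more hindered internal carbon, so C7-O5 should be the longer of the two.

Now you can turn to the calculation. Both geometries and energies were computed with OrbMol v2 (a neural network potential). The potential was fitted to ωB97M-V/def2-TZVPD. A small network taught on like steps at the potential's target DFT level corrected both geometries and energies. For this whole case, barriers are counted from the separated molecules, as gas-phase electronic energy.

How high is the barrier, then? The computation finds a 9.5 kcal/mol barrier. The blind guess of 9.0 kcal/mol for the barrier proved 0.5 kcal/mol too low. Next comes a -54.1 kcal/mol reaction energy between the separate, relaxed molecules of the two sides. One starting conformer lies behind the barrier.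

Look at the bonds themselves, and note that Wiberg bond orders and charges were taken from GFN2-xTB. What do the new bonds show? You find a bond order of 0.25 for C3-C1 at the transition state and a bond order of 0.19 for C7-O5. The same structure carries a bond order of 1.70 for C3-C7, a bond order of 2.08 for C1-N8 and a bond order of 1.37 for N8-O5. And where does the charge go? The substrate has given up electron density at the saddle point, and the fluorophenyl nitrile oxide has taken up electron density at the saddle point.

Now the lengths of the new bonds. For scale, you have C3-C1 of length 1.51 Å at the end of the path and C7-O5 measuring 1.44 Å at the path's end. What do you see at the transition state? You see C3-C1 measuring 2.18 Å at the transition state. The guess of 2.25 Å for C3-C1 came out 0.07 Å too long. And the other new bond? The optimised structure shows C7-O5 at 2.26 Å at the saddle point. The guess of 2.45 Å for C7-O5 ended up 0.19 Å too long.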